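I start with what the forecaster could see. It had the ether `CC[C@@H:5]([CH3:4])[O:6][CH3:3]` and the two products, `[CH2-][O+]=CCC` and `C`. It had the list of bonds that change, and it knew the method and the medium. It had no energy, no length, no bond order. Only structures.

I read those structures myself. C5 carries the methyl carbon C4, an ethyl group and O6. O6 carries the methoxy carbon C3, and H3 sits on C3. In the products the former H3 is on C4, which has left as methane. C3-H3 breaks. C5-C4 breaks. C4-H3 forms. The fragment that stays behind is drawn with a formal negative charge on C3 and a formal positive charge on O6.

Now the forecaster's reasoning, kept short. The forecaster pictured all the changes happening at once, with the hydrogen crossing through a tight cyclic array. It reasoned that such an array would be an unfavorable geometry for a hydrogen transfer. The forecaster argued that the charge-separated product would find nothing in this medium to stabilise it. It reasoned that the reactant has strong bonds, so the step should cost a great deal of energy overall. The forecaster concluded that the transition state should therefore be late. It expected the hydrogen to sit closer to C4 than to C3. The forecaster judged that the barrier should rank among the highest for unimolecular steps of closed-shell molecules.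

That is the expectation. Now I go through the calculation, one item at a time.

I take the geometry of the saddle point as my starting question. Where is the hydrogen? I begin on the methane side. The optimised structure has C4-H3 measuring 1.36 Å at the transition state. On this length, the forecast of 1.38 Å for C4-H3 was 0.02 Å too long, which counts as a hit. For scale I note the finished bond in methane, C4-H3 measuring 1.10 Å at the product end of the path.

Then the other side of the hydrogen. The bond starts as C3-H3 measuring 1.11 Å at the reactant end of the path. The saddle point shows C3-H3 measuring 1.44 Å at the transition state. The forecast of 1.42 Å for C3-H3 was 0.02 Å too short, which counts as a hit.

The carbon-carbon bond is next. I find C5-C4 measuring 1.53 Å at the reactant end of the path and then C5-C4 measuring 2.41 Å at the transition state.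

What moves in the imaginary mode? There is a single imaginary frequency of 1427i cm-1. Within it, of the stretching of the three forming and breaking bonds in the imaginary mode, C4-H3 makes up 53%, and of the stretching of the three forming and breaking bonds in the imaginary mode, C3-H3 makes up 47%. As for the third bond, of the stretching of the three forming and breaking bonds in the imaginary mode, C5-C4 makes up 0%.

Now the energy. I fix the convention once: the level is ωB97M-V/def2-TZVP//B3LYP-D3(BJ)/def2-SVP in the gas phase and the energies are given in electronic energy, unless something else is named; a barrier is counted from the minimum at the reactant end of the path. The climb comes out as a barrier in electronic energy above the minimum at the reactant end of the path at ωB97M-V/def2-TZVP//B3LYP-D3(BJ)/def2-SVP in the gas phase that comes to 95.3 kcal/mol. Against that number, the blind forecast of 90.0 kcal/mol for the barrier in electronic energy above the minimum at the reactant end of the path at ωB97M-V/def2-TZVP//B3LYP-D3(BJ)/def2-SVP in the gas phase was 5.3 kcal/mol too low. The two ends of the path are separated by a reaction energy of 76.3 kcal/mol in electronic energy between the minima at the two ends of the path at ωB97M-V/def2-TZVP//B3LYP-D3(BJ)/def2-SVP in the gas phase.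

One question remains. How far have the bonds come at the saddle point? I need a measure, and it is this: charges are IAO charges and bond orders are Wiberg bond orders in the IAO basis, at B3LYP-D3(BJ)/def2-SVP. For the hydrogen's new partner, C4-H3 stands at 54% of its change in bond order at the transition state. For its old partner, C3-H3 stands at 54% of its change in bond order. For the methyl group's link to the chain, C5-C4 stands at 67% of its change in bond order. Over the whole set, on average the three forming and breaking bonds stand at 58% of their change in bond order. Concerning the position of the saddle point on the path, the blind forecast that the transition state would be late does not hold: the saddle point is central.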